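How high is the barrier of the step `C[NH:8]N.C[CH2:6][N:2]=O>>C[CH3:6].C[N:8](N)[N:2]=O` at each level of theory calculated, and what reaction energy goes with it?

The answer starts from the bonds: C6-H8 and N2-N8 form, while N8-H8 and C6-N2 break. In the drawing, N8 of `C[NH:8]N` carries the methyl group, an amino group and H8. In `C[CH2:6][N:2]=O`, C6 is the methylene carbon of the ethyl group and is joined to N2, which bears the doubly bonded oxygen. H8 thus passes from N8 to C6, and N2 passes from C6 to N8, which leaves `C[CH3:6]` and `C[N:8](N)[N:2]=O`. All four bonds change in the same step, and at the saddle point the reacting atoms H8, C6, N2 and N8 form a ring of four atoms.

The saddle point and the minima on both sides were optimised at B3LYP-D3(BJ)/def2-SVP, and every other level here is a single point on those geometries. Three questions are open. How high is the barrier at the geometry's own level? What does the dispersion term do to it? What shift does the last level of the set bring against the geometry's own level?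

The level is B3LYP-D3(BJ)/def2-SVP in the gas phase and the energies are given in electronic energy, unless something else is named; a barrier is counted from the separated molecules. For the climb to the saddle point, the calculation arrives at a barrier in electronic energy above the separated molecules at B3LYP-D3(BJ)/def2-SVP in the gas phase that comes to 39.4 kcal/mol. The step as a whole comes out with a -20.6 kcal/mol reaction energy in electronic energy between the separate, relaxed molecules of the two sides at B3LYP-D3(BJ)/def2-SVP in the gas phase.

The next level is the same calculation with the dispersion term left out. This single point returns a barrier in electronic energy above the separated molecules at B3LYP/def2-SVP//B3LYP-D3(BJ)/def2-SVP in the gas phase that comes to 44.8 kcal/mol. For the step as a whole, it yields a -20.6 kcal/mol reaction energy in electronic energy between the separate, relaxed molecules of the two sides at B3LYP/def2-SVP//B3LYP-D3(BJ)/def2-SVP in the gas phase. At B3LYP-D3(BJ)/def2-SVP, in electronic energy, the D3(BJ) dispersion term lowers the barrier, counted from the separated molecules, by 5.4 kcal/mol.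

The last level differs in both functional and basis set. Its single point on the saddle point gives a barrier in electronic energy above the separated molecules at ωB97M-V/def2-TZVP//B3LYP-D3(BJ)/def2-SVP in the gas phase that comes to 56.8 kcal/mol. The two sides of the step are then separated by a -14.9 kcal/mol reaction energy in electronic energy between the separate, relaxed molecules of the two sides at ωB97M-V/def2-TZVP//B3LYP-D3(BJ)/def2-SVP in the gas phase. Going from B3LYP-D3(BJ)/def2-SVP to ωB97M-V/def2-TZVP//B3LYP-D3(BJ)/def2-SVP, in electronic energy in the gas phase, raises the barrier, counted from the separated molecules, by 17.4 kcal/mol.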